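Which bonds change when this ring gives up its two nitrogen atoms, and how high is the barrier?

Start from the drawing, `CC(C)[C:8]1=[C:7](Cl)[CH2:1][N:4]=[N:9][CH2:6]1>>CC(C)[C:8]([C:7](Cl)=[CH2:1])=[CH2:6].[N:4]#[N:9]`, and read what sits on the reacting atoms. As drawn, from left to right, this step is a retro-Diels-Alder loss of dinitrogen from a 3,6-dihydropyridazine to a diene. The reactant is a six-membered ring, and going round it you meet C8, C7, C1, N4, N9 and C6, with C6 bonded to C8 to close it. C8 carries an isopropyl group and C7 a chlorine atom, and these are the only two substituents on the ring. The carbon-carbon double bond lies between C7 and C8, so both substituents stand on doubly bonded carbons. Neither of those carbons touches nitrogen: C1 stands between C7 and N4, and C6 stands between C8 and N9. C1 and C6 are methylene groups, each bearing two hydrogens and nothing else. N4 and N9 are joined by a double bond and carry neither hydrogen nor substituent. No atom in the drawing has a formal charge.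

Now the changes. Two bonds break, C1-N4 and C6-N9, and these are the two links between the nitrogen pair and the carbon frame. N9-N4 rises to a triple bond, and that pair leaves as dinitrogen, `N#N`. On the carbon side, C7-C8 drops to a single bond. C1-C7 rises to a double bond, and C8-C6 rises to a double bond as well. What is new in the diene `[CH2:1]=[C:7](Cl)[C:8](=[CH2:6])C(C)C` is its open chain: the ring is gone, C1 and C6 are its two methylene ends, and the chlorine atom and the isopropyl group sit on its two inner carbons.

Counted from the reactant at its lowest located minimum; in this class one molecule passes through the saddle point; all at B3LYP-D3(BJ)/def2-SVP in the gas phase, the geometries and harmonic frequencies too. Zero-point energy is what a molecule's vibrations keep at absolute zero; a barrier takes in its change from starting point to saddle point. The barrier goes from 11.2 kcal/mol in electronic energy to 9.4 kcal/mol with zero-point energy: by -1.8 kcal/mol. 337 reactions of the class are counted: their median correction is -1.8 kcal/mol, and four of five run from -2.0 kcal/mol to -1.6 kcal/mol. Among these reactions a correction of -1.8 kcal/mol brought the electronic barrier to the one with zero-point energy, within a margin of 0.2 kcal/mol, in at least four cases in five. Here: 9.4 kcal/mol with the median correction, 9.4 kcal/mol by the calculation: 0.0 kcal/mol apart, inside the margin.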